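Question: for the reaction `[c:3]1([O-:1])c(Br)cc(/C=C2\C(=O)Nc3ccc(cc32)C(=O)c2ccco2)cc1F.C[CH2:5][Br:9]>>c1c(cc([c:3](c1F)[O:1][CH2:5]C)Br)/C=C1\C(Nc2c1cc(C(=O)c1occc1)cc2)=O.[Br-:9]`, what does the transition state look like, and how high is the barrier?

In the substrate, O1 carries the negative charge and sits on the ring carbon C3. The two ring carbons next to C3 bear a fluorine and a bromine. The ring position opposite C3 carries a vinyl link to a five-membered ring that holds an amide group, and the benzene ring fused to it bears a ketone with a furan ring on its far side. In the bromoethane, C5 carries Br9 and a methyl group. The bond O1-C5 forms and the bond C5-Br9 breaks.

The change drawn is a halide displacement at carbon by an aryloxide.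

From the structures, the forecaster reasoned that O1 would be a poor nucleophile. It reasoned that the fluorine and the bromine would drain its charge by induction, and that conjugation through the ring and the vinyl link would drain it further. The forecaster argued that this delocalised anion would have to localise charge back onto oxygen to bond, at a cost in energy. The groups flanking O1 and the methyl group on C5 should hinder the approach and add to the barrier. The forecaster concluded that a weak nucleophile and a step near thermoneutral would give a fairly central to somewhat late transition state.

Now the geometry. The computation finds C5-Br9 of length 1.97 Å at the reactant end and O1-C5 at 1.47 Å at the product end. The computed saddle point has lengths of 1.93 Å for O1-C5 and 2.59 Å for C5-Br9 in the transition state. On the oxygen side, the forecast of 2.02 Å for O1-C5 turned out 0.09 Å too long. The forecast of 2.38 Å for C5-Br9 lay 0.21 Å too short.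

Next comes the bonding. For this question, bond orders (Wiberg) and charges are from GFN2-xTB. The saddle point carries an O1-C5 bond order of 0.39 at the saddle point, beside a C5-Br9 bond order of 0.41. The link between oxygen and the ring shows a C3-O1 bond order of 1.34.

Which partner gives electrons? The substrate has given up charge at the transition state, and the bromoethane has taken up charge at the saddle point.

What remains is the height of the step.

Both energies and geometries are those of OrbMol v2, which is a neural network potential. On the energy, gas-phase electronic energy is meant, counted from the two partners' complex, except where stated. The calculation returns a 23.2 kcal/mol barrier. The blind guess of 22.0 kcal/mol for the barrier proved 1.2 kcal/mol too low. The path started from one starting conformer. The potential mimics ωB97M-V/def2-TZVPD.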